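Both members join a ketene to the same aldehyde, `[O:6]=[CH:4]c1cccc([N+](=O)[O-])c1`, whose ring carries a nitro group meta to the formyl carbon C4. In the methyl member the ketene is `C[CH:8]=[C:3]=O`, and in the fluoro member it is `O=[C:3]=[CH:8]F`. Two bonds form, C8-C4 and C3-O6. The product of each member is a four-membered lactone. The group that varies stands directly on C8, one end of the new bond C8-C4, and next to C3, the central ketene carbon that takes up O6.

The forecaster pictured O6 reaching toward C3 while the bond to C8 stayed long. The forecaster reasoned that the barrier would depend mainly on how well C3 could accept the incoming oxygen. A fluorine on C8 should pull electron density out of the cumulene and should make C3 a better acceptor. A methyl on C8 should push density in and should make C3 a poorer one. The forecaster expected the fluoro member to have the lower barrier, and it guessed a figure for the gap.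

What follows is electronic energy at ωB97M-V/def2-TZVP on geometries from B3LYP-D3(BJ)/def2-SVP in the gas phase wherever nothing else is named, with each barrier counted from the separated molecules. The blind forecast that the fluoro member would have the lower barrier holds: the barrier in electronic energy above the separated molecules at ωB97M-V/def2-TZVP//B3LYP-D3(BJ)/def2-SVP in the gas phase for the fluoro member, 11.8 kcal/mol, is lower than that for the methyl member, 23.0 kcal/mol. On the size of the gap, the blind forecast of 3.0 kcal/mol for the gap by which the fluoro member would lie below the other, both barriers taken in electronic energy above the separated molecules at ωB97M-V/def2-TZVP//B3LYP-D3(BJ)/def2-SVP in the gas phase, came out 8.2 kcal/mol too small. In the calculation, the barrier in electronic energy above the separated molecules at ωB97M-V/def2-TZVP//B3LYP-D3(BJ)/def2-SVP in the gas phase of the methyl member lies 11.2 kcal/mol above that of the fluoro member.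

The varied group stands on C8, and the bond to ask about next is C8-C4. The bond orders are of Wiberg's kind, in the IAO basis, at B3LYP-D3(BJ)/def2-SVP. C8-C4 at the transition state of the fluoro member, 2.57 Å, and that bond at the transition state of the methyl member, 2.55 Å, are about the same. In terms of bond order, the share of its change in bond order that C8-C4 has made at the transition state of the fluoro member, 19%, is smaller than that at the transition state of the methyl member, 26%. The other forming bond is C3-O6. Its bond order comes in the same way: the share of its change in bond order that C3-O6 has made at the transition state of the methyl member, 54%, is larger than that at the transition state of the fluoro member, 40%. Its distance is the next thing to read: C3-O6 at the transition state of the methyl member, 1.64 Å, is shorter than that bond at the transition state of the fluoro member, 1.76 Å. Within the methyl member alone, at the transition state of the methyl member, C3-O6 is further along than C8-C4. Placed along the path, the transition state of the fluoro member is early, and the transition state of the methyl member is central.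

At the end of the step stands the lactone, and for the two sides of each reaction the reaction energy in electronic energy between the separate, relaxed molecules of the two sides at ωB97M-V/def2-TZVP//B3LYP-D3(BJ)/def2-SVP in the gas phase for the methyl member, -32.2 kcal/mol, is higher than that for the fluoro member, -41.6 kcal/mol. Back at the barriers, the barrier in electronic energy above the separated molecules at B3LYP-D3(BJ)/def2-SVP in the gas phase for the fluoro member, 6.3 kcal/mol, is lower than that for the methyl member, 16.3 kcal/mol.

And the barrier and the C3-O6 distance at the transition state?

In this pair the lower barrier in electronic energy above the separated molecules at ωB97M-V/def2-TZVP//B3LYP-D3(BJ)/def2-SVP in the gas phase goes with the longer C3-O6 distance at the transition state.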